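`Cl[C:5]([CH:6]=[CH2:9])=[CH2:8].N#C[C:4]#[CH:3]`

Note to self, read the groups off the drawing: chlorine sits on C5, next to the bond-forming end C8, and a cyano group sits on C4, itself a bond-forming atom: `Cl[C:5]([CH:6]=[CH2:9])=[CH2:8].N#C[C:4]#[CH:3]>>N#C[C:4]1=[CH:3][CH2:8][C:5](Cl)=[CH:6][CH2:9]1`. As drawn, from left to right, this step is a Diels-Alder reaction with an alkyne as the dienophile. The left side holds two molecules. The diene `[CH2:9]=[CH:6][C:5](=[CH2:8])Cl` is a four-carbon chain running C8, C5, C6, C9, with C8 and C9 as its methylene ends and one hydrogen on C6. The alkyne `[CH:3]#[C:4]C#N` has its triple bond between C4 and C3, and C3 bears one hydrogen. The right side is one molecule, `N#C[C:4]1=[CH:3][CH2:8][C:5](Cl)=[CH:6][CH2:9]1`, a six-membered ring of C4, C3, C8, C5, C6 and C9. Two bonds are new there: C9-C4 and C8-C3. No bond breaks outright. C5-C8 drops to a single bond. C9-C6 drops to a single bond. C6-C5 rises to a double bond. C4-C3 drops to a double bond. A reaction energy is the difference between the separate, relaxed molecules of the two sides; both levels are run on one set of geometries, from B3LYP-D3(BJ)/def2-SVP; the energies are electronic, in the gas phase. The reaction energy of this step is -66.2 kcal/mol at M06-2X/def2-TZVP, -68.8 kcal/mol at ωB97M-V/def2-TZVP: a shift of -2.6 kcal/mol. Within the class, over 393 counted steps, the median shift is -3.6 kcal/mol and eight of ten fall between -4.7 kcal/mol and -2.4 kcal/mol; not among those counted, this step lies inside that span. For a further step of this class, take 3.6 kcal/mol off its reaction energy at M06-2X/def2-TZVP to estimate the one at ωB97M-V/def2-TZVP, usually to within 1.2 kcal/mol, that span's farthest reach from its median; what the margin covers is the shift's spread among the counted steps, not the error of either level. Worked on this step, -66.2 kcal/mol less 3.6 kcal/mol makes -69.8 kcal/mol, against -68.8 kcal/mol at ωB97M-V/def2-TZVP; the difference, 1.0 kcal/mol, is inside the margin; if the 3.6 kcal/mol is left out, the gap comes to 2.6 kcal/mol.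

How often such an estimate holds was counted on some computed cases of the class; for further cases it may hold less often.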